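The groups on the reacting atoms stand plain in `N#Cc1cccc([C@H:6]2[CH:3]=[CH:8][CH2:1][O:4][S@@:9]2=O)c1>>N#Cc1cccc(/[CH:6]=[CH:3]/[CH:8]=[CH2:1])c1.O=[S:9]=[O:4]`. C6 carries one hydrogen and an aryl ring with a cyano group in the meta position, and it is bonded to S9, which bears a doubly bonded oxygen beside the ring oxygen O4. C1 is a methylene end between C8 and O4, and C3 and C8 hold the ring's one carbon-carbon double bond. These six atoms, C6, C3, C8, C1, O4 and S9, make up the ring. Reading across the arrow, C6-S9 and C1-O4 break. C3-C8 drops to a single bond, C6-C3 and C8-C1 each rise to a double bond, and O4-S9 rises to a double bond in the sulfur dioxide that leaves. The step drawn here, read from left to right, is a retro-hetero-Diels-Alder loss of sulfur dioxide from a sultine to a diene.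

The forecaster reasoned that C6-S9 and C1-O4 were weak and polarized. It thought the aryl group on C6 should ease the stretching of C6-S9 and lower the barrier. The forecaster concluded that the barrier should be that of a fragile ring. It judged that the two lost sigma bonds would be only partly repaid by the new pi bond and the sulfur-oxygen double bond, which would leave the fragmentation uphill in electronic energy.

For everything that comes next, the level is ωB97M-V/def2-TZVP//B3LYP-D3(BJ)/def2-SVP in the gas phase and the energies are given in electronic energy, unless something else is named; a barrier is counted from the reactant at its lowest located minimum. The calculation finds a barrier in electronic energy above the reactant at its lowest located minimum at ωB97M-V/def2-TZVP//B3LYP-D3(BJ)/def2-SVP in the gas phase that comes to 25.7 kcal/mol. The blind forecast of 22.0 kcal/mol for the barrier in electronic energy above the reactant at its lowest located minimum at ωB97M-V/def2-TZVP//B3LYP-D3(BJ)/def2-SVP in the gas phase lies 3.7 kcal/mol under the calculated value.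

The same saddle point can be quoted in other kinds of energy. Zero-point energy brings a barrier in electronic energy with zero-point energy above the reactant at its lowest located minimum at ωB97M-V/def2-TZVP//B3LYP-D3(BJ)/def2-SVP in the gas phase that comes to 23.9 kcal/mol. Enthalpy brings a barrier in enthalpy above the reactant at its lowest located minimum at ωB97M-V/def2-TZVP//B3LYP-D3(BJ)/def2-SVP in the gas phase that comes to 24.2 kcal/mol. Free energy comes next, as a barrier in free energy (harmonic, 1 atm) above the reactant at its lowest located minimum at ωB97M-V/def2-TZVP//B3LYP-D3(BJ)/def2-SVP in the gas phase that comes to 23.8 kcal/mol. Moving the standard state brings a barrier in free energy (harmonic, 1 M) above the reactant at its lowest located minimum at ωB97M-V/def2-TZVP//B3LYP-D3(BJ)/def2-SVP in the gas phase that comes to 23.8 kcal/mol. The treatment of low modes after Grimme gives each vibration an entropy between that of a harmonic oscillator and that of a free rotor, closer to the rotor the softer the vibration, while zero-point energy and enthalpy stay harmonic. That treatment brings a barrier in free energy (low modes after Grimme, 1 atm) above the reactant at its lowest located minimum at ωB97M-V/def2-TZVP//B3LYP-D3(BJ)/def2-SVP in the gas phase that comes to 23.7 kcal/mol, and on the molar standard state there stands a barrier in free energy (low modes after Grimme, 1 M) above the reactant at its lowest located minimum at ωB97M-V/def2-TZVP//B3LYP-D3(BJ)/def2-SVP in the gas phase that comes to 23.7 kcal/mol.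

Now the geometries stay put and the method changes. The barrier in electronic energy above the reactant at its lowest located minimum in the gas phase, always with the saddle point and the minima on both sides as optimised at B3LYP-D3(BJ)/def2-SVP, comes to 17.8 kcal/mol at B3LYP-D3(BJ)/def2-SVP, 27.1 kcal/mol at M06-2X/6-311+G(d,p), 28.1 kcal/mol at M06-2X/6-31G(d), 23.9 kcal/mol at ωB97X-D/def2-TZVP and 25.7 kcal/mol at ωB97M-V/def2-TZVP. Set against B3LYP-D3(BJ)/def2-SVP, M06-2X/6-311+G(d,p)//B3LYP-D3(BJ)/def2-SVP raises the barrier, counted from the reactant at its lowest located minimum, by 9.3 kcal/mol, both in electronic energy in the gas phase. In the same way, set against B3LYP-D3(BJ)/def2-SVP, M06-2X/6-31G(d)//B3LYP-D3(BJ)/def2-SVP raises the barrier, counted from the reactant at its lowest located minimum, by 10.3 kcal/mol, both in electronic energy in the gas phase. Likewise, set against B3LYP-D3(BJ)/def2-SVP, ωB97X-D/def2-TZVP//B3LYP-D3(BJ)/def2-SVP raises the barrier, counted from the reactant at its lowest located minimum, by 6.1 kcal/mol, both in electronic energy in the gas phase.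

Where does the step lead? The path closes with a reaction energy in electronic energy between the minima at the two ends of the path at ωB97M-V/def2-TZVP//B3LYP-D3(BJ)/def2-SVP in the gas phase that comes to 0.8 kcal/mol. Its counterpart is a reaction energy in electronic energy between the minima at the two ends of the path at B3LYP-D3(BJ)/def2-SVP in the gas phase that comes to 2.5 kcal/mol. Last comes a reaction energy in electronic energy between the separate, relaxed molecules of the two sides at ωB97M-V/def2-TZVP//B3LYP-D3(BJ)/def2-SVP in the gas phase that comes to 6.1 kcal/mol. The blind forecast of 8.0 kcal/mol for the reaction energy in electronic energy between the separate, relaxed molecules of the two sides at ωB97M-V/def2-TZVP//B3LYP-D3(BJ)/def2-SVP in the gas phase lies 1.9 kcal/mol over the calculated value and counts as a hit.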